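A benzene ring fused to a five-membered ring with one nitrogen, an indole, is the core of compound P, `C(n1c[c:6]([c:5]2cccc(OC)c21)[C:1](=[O:4])[N:3]1[CH2:2][C@H]2N(CCC2)C[C:7]1(C)C)C1CCCCC1`. The benzene half carries a methoxy group, and the indole nitrogen carries a cyclohexylmethyl group. C6 sits in the five-membered ring, bonded to the fusion carbon C5 and to a ring carbon with one hydrogen, and it holds the carbonyl carbon C1. C1 carries O4 and N3. N3 lies inside a six-membered ring that contains a second nitrogen, and that ring shares an edge with a saturated five-membered ring. The second nitrogen stands at the fusion. From N3 the ring leaves by C2, a methylene bonded to the fusion carbon, and by C7, which holds two methyl groups.

Compound Q, `c12c(nccc1)n([cH:10][c:11]([C:13]([N:14]([CH:12](C)C)[CH3:8])=[O:9])c2=O)-c1cccc(Br)c1`, is built on two fused six-membered rings. One is a pyridine; the other holds a ketone and a nitrogen bearing a bromophenyl group. C11 in that second ring stands between the ketone carbon and C10, and it holds the carbonyl carbon C13. C13 carries O9 and N14, and N14 holds the methyl carbon C8 and C12, the central carbon of an isopropyl group.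

Both drawings hang a carbonyl from a ring carbon and put two carbons on its nitrogen. In each the step is a rotation around the carbon-nitrogen bond of a tertiary amide. The difference at the moving part is the tie: C2 and C7 belong to one ring, whereas C8 and C12 are separate groups. The coordinates and energies were obtained with a neural network potential named OrbMol v2. For each drawing, the question is which group passes O4 or O9, and what the passage costs.

Take the ring-bound amide first. C7 and C2 of compound P trade places: C7 is on the side of O4 at the start, C2 at the end. The dihedral angle O4-C1-N3-C2 of compound P goes from about 140° at the start to 69° in the transition structure and to about 15° at the end, and the torsion O4-C1-N3-C7 of compound P moves from about -10° through -63° at the saddle point to about -125°. At the saddle point both groups on N3 of compound P lean toward O4, one on each face of the carbonyl plane. C1-N3 of compound P moves from 1.38 Å through 1.44 Å in the transition state to 1.40 Å; at the start the angle sum at N3 of compound P is 351°, at the transition state about 340°, at the end 346°. C6-C1 of compound P turns as well on the way: the twist about C6-C1 (zero when flat) of compound P goes from about 35° at the start to about 0° at the transition state and to about 50° at the end. C1-C6 of compound P moves from 1.48 Å through 1.46 Å in the transition structure to 1.48 Å, and at the start C1-O4 of compound P is 1.22 Å, at the transition state 1.21 Å, at the end 1.22 Å. Numbers mean gas-phase electronic energy, counted from the first minimum. The passage takes a climb of 8.4 kcal/mol to the saddle point for compound P. Each barrier comes from one starting conformer only. Counted from the start, the final form of compound P is 4.8 kcal/mol higher, which leaves a return barrier of compound P of 3.6 kcal/mol. One way over the top was located for each molecule, and others may exist.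

Now to the methyl and isopropyl pair. The side of O9 of compound Q is held by C12 at the start and by C8 at the end. At the start the dihedral angle O9-C13-N14-C12 of compound Q is about 10°, at the transition state 69°, at the end about 160°, and at the transition state the torsion angle O9-C13-N14-C8 of compound Q comes to -62°; it is about -165° at the start and about 0° at the end. At the saddle point both groups on N14 of compound Q lean toward O9, one on each face of the carbonyl plane. C13-N14 of compound Q is 1.35 Å at the start, 1.43 Å in the transition structure and 1.36 Å at the end; the sum of the three bond angles at N14 of compound Q goes from 359° at the start to about 340° in the transition structure and to 357° at the end. C12-N14 of compound Q turns as well on the way, and a turn about C13-C11 of compound Q comes with the motion. The tilt about C13-C11, counted from flat, of compound Q moves from about 40° through about 35° in the transition state to about 70°; C13-C11 of compound Q moves from 1.50 Å through 1.49 Å in the transition structure to 1.50 Å. The energy profile carries a barrier of 16.2 kcal/mol for compound Q and 11.4 kcal/mol for the reverse step of compound Q. OrbMol v2 approximates ωB97M-V with def2-TZVPD. The end of compound Q lies 4.8 kcal/mol above the start. Compound P passes over a barrier 7.8 kcal/mol lower than that of compound Q. Set the drawings side by side and the indole faces the fused pyridine system, with a different ring around each carbonyl. These molecules differ in more than the groups next to the axis.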